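Begin at the reactant end of the path, where you have two molecules on the board, `CC(C)[C:6]#[N+:1][O-:7]` and `CC(=O)[C:3]#[CH:4]`. The whole step as drawn is `CC(C)[C:6]#[N+:1][O-:7].CC(=O)[C:3]#[CH:4]>>CC(=O)[c:3]1[o:7][n:1][c:6](C(C)C)[cH:4]1`.

As drawn, from left to right, this step is a 1,3-dipolar cycloaddition of a nitrile oxide to an alkyne.

Read the structures with me. In the nitrile oxide, C6 carries the isopropyl group and is joined to N1 by a triple bond; N1 carries the positive formal charge, and O7, joined to N1 by a single bond, carries the negative one. In the alkyne, C3 carries the acetyl group, C3 and C4 are joined by a triple bond, and C4 carries a hydrogen. Now go to the right of the arrow, and you find a ring of five atoms. Walk round it: C3 is bonded to O7, O7 to N1, N1 to C6, C6 to C4, and C4 back to C3. The acetyl group is still on C3, and the isopropyl group is still on C6. So you can say what has to happen: two new bonds form, C6-C4 and O7-C3, and each of them joins an atom of the nitrile oxide to an atom of the alkyne.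

Some bookkeeping for you, now that numbers are coming. Bond orders are Wiberg bond orders in the IAO basis and charges are IAO charges. Energies are given in electronic energy at B3LYP-D3(BJ)/def2-SVP in the gas phase and a barrier is counted from the complex of the two partners, unless something else is named.

Keep your eye on the pairs C6 and C4, O7 and C3. 3% of the way along the stretch of the path in which the bonds change, the electronic energy at B3LYP-D3(BJ)/def2-SVP in the gas phase lies 11.1 kcal/mol above the complex of the two partners; C6-C4 measures 2.45 Å (bond order 0.09), O7-C3 measures 2.65 Å (0.05).

Where does the transition state lie? The transition state is reached at 22% of the stretch of the path in which the bonds change.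

And how high is it? The climb comes out as a barrier of 14.8 kcal/mol in electronic energy above the complex of the two partners at B3LYP-D3(BJ)/def2-SVP in the gas phase. Next to it stands a barrier of 17.4 kcal/mol in electronic energy above the complex of the two partners at ωB97M-V/def2-TZVP//B3LYP-D3(BJ)/def2-SVP in the gas phase.

How far have the forming bonds come at the transition state? The two forming bonds have made 18% of their change in bond order at the transition state, on average: by that measure (under 40% early, over 60% late) it is early; where it lies on the way, in per cent of the stretch, is another measure.

Do C6-C4 and O7-C3 change together, or one after the other? Along the path O7-C3 lags behind C6-C4.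

At which places in the stretch does each of them reach the middle of its change? C6-C4 has made half of its change by 40% of the stretch of the path in which the bonds change, and O7-C3 has made half of its change by 61% of that stretch. In the calculation, along the path the bonds change in one stage.

Now look again at C6-C4 and O7-C3, further down the path. 76% of the way along the stretch of the path in which the bonds change, the electronic energy at B3LYP-D3(BJ)/def2-SVP in the gas phase lies 28.7 kcal/mol below the complex of the two partners; C6-C4 measures 1.51 Å (bond order 1.07), O7-C3 measures 1.85 Å (0.74).

At 76% of that stretch the path is not yet at its end: the energy there lies 48.0 kcal/mol above the minimum at the product end of the path. The whole step has a reaction energy of -76.7 kcal/mol in electronic energy between the minima at the two ends of the path at B3LYP-D3(BJ)/def2-SVP in the gas phase.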